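In `CC[C:8](C1CC1)=[O+:1][BH3-:7]>>CC[C@@H:8](C1CC1)[O:1][BH2:7]`, the carbonyl carbon C8 carries an ethyl group and a cyclopropyl group, whose ring has three carbons, and its oxygen O1 is bound to B7, which holds H7 and two other hydrogens. As drawn, O1 bears a formal positive charge and B7 a formal negative charge, and both charges are gone on the right-hand side. On that side the former H7 is bonded to C8, which now carries four different groups: the ethyl group, the cyclopropyl group, the former H7 and O1. The H7-C8 bond forms, the B7-H7 bond breaks, and C8-O1 drops to a single bond.

As drawn, from left to right, this step is a hydride shift from boron to carbon in the Lewis adduct of a borane and a carbonyl compound.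

The saddle point of this step and the minima on both sides were optimised at B3LYP-D3(BJ)/def2-SVP in the gas phase, and every other level named below is a single point on those geometries. How high is the barrier at the level of the optimisation, and what reaction energy goes with it? What does each other level give for the same saddle point, and by how much does that number differ?

In the discussion below, unless something else is named, an energy here is an electronic energy at B3LYP-D3(BJ)/def2-SVP in the gas phase, and a barrier is counted from the reactant at its lowest located minimum. For the passage of H7 from B7 to C8, the calculation finds a 15.6 kcal/mol barrier in electronic energy above the reactant at its lowest located minimum at B3LYP-D3(BJ)/def2-SVP in the gas phase. For the step as a whole it has a reaction energy in electronic energy between the separate, relaxed molecules of the two sides at B3LYP-D3(BJ)/def2-SVP in the gas phase that comes to -29.2 kcal/mol.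

A change of basis set alone leads to a 14.8 kcal/mol barrier in electronic energy above the reactant at its lowest located minimum at B3LYP-D3(BJ)/def2-TZVP//B3LYP-D3(BJ)/def2-SVP in the gas phase, with a reaction energy in electronic energy between the separate, relaxed molecules of the two sides at B3LYP-D3(BJ)/def2-TZVP//B3LYP-D3(BJ)/def2-SVP in the gas phase that comes to -28.6 kcal/mol for the step. Going from B3LYP-D3(BJ)/def2-SVP to B3LYP-D3(BJ)/def2-TZVP//B3LYP-D3(BJ)/def2-SVP, in electronic energy in the gas phase, moves the barrier, counted from the reactant at its lowest located minimum, by 0.8 kcal/mol, which counts as about the same.

Another functional on the basis set of the optimisation returns a 14.9 kcal/mol barrier in electronic energy above the reactant at its lowest located minimum at ωB97X-D/def2-SVP//B3LYP-D3(BJ)/def2-SVP in the gas phase, and the step comes with a reaction energy in electronic energy between the separate, relaxed molecules of the two sides at ωB97X-D/def2-SVP//B3LYP-D3(BJ)/def2-SVP in the gas phase that comes to -30.9 kcal/mol. Going from B3LYP-D3(BJ)/def2-SVP to ωB97X-D/def2-SVP//B3LYP-D3(BJ)/def2-SVP, in electronic energy in the gas phase, moves the barrier, counted from the reactant at its lowest located minimum, by 0.7 kcal/mol, which counts as about the same.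

Two further levels form a pair, with one functional and two basis sets. The first returns a 12.5 kcal/mol barrier in electronic energy above the reactant at its lowest located minimum at M06-2X/6-311+G(d,p)//B3LYP-D3(BJ)/def2-SVP in the gas phase, along with a reaction energy in electronic energy between the separate, relaxed molecules of the two sides at M06-2X/6-311+G(d,p)//B3LYP-D3(BJ)/def2-SVP in the gas phase that comes to -32.5 kcal/mol. Going from B3LYP-D3(BJ)/def2-SVP to M06-2X/6-311+G(d,p)//B3LYP-D3(BJ)/def2-SVP, in electronic energy in the gas phase, lowers the barrier, counted from the reactant at its lowest located minimum, by 3.0 kcal/mol. The second returns a 12.9 kcal/mol barrier in electronic energy above the reactant at its lowest located minimum at M06-2X/def2-TZVP//B3LYP-D3(BJ)/def2-SVP in the gas phase, along with a reaction energy in electronic energy between the separate, relaxed molecules of the two sides at M06-2X/def2-TZVP//B3LYP-D3(BJ)/def2-SVP in the gas phase that comes to -31.9 kcal/mol. Going from B3LYP-D3(BJ)/def2-SVP to M06-2X/def2-TZVP//B3LYP-D3(BJ)/def2-SVP, in electronic energy in the gas phase, lowers the barrier, counted from the reactant at its lowest located minimum, by 2.7 kcal/mol.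

The remaining level, ωB97M-V/def2-TZVP, gives a 13.4 kcal/mol barrier in electronic energy above the reactant at its lowest located minimum at ωB97M-V/def2-TZVP//B3LYP-D3(BJ)/def2-SVP in the gas phase, and for the step a reaction energy in electronic energy between the separate, relaxed molecules of the two sides at ωB97M-V/def2-TZVP//B3LYP-D3(BJ)/def2-SVP in the gas phase that comes to -30.2 kcal/mol. Going from B3LYP-D3(BJ)/def2-SVP to ωB97M-V/def2-TZVP//B3LYP-D3(BJ)/def2-SVP, in electronic energy in the gas phase, lowers the barrier, counted from the reactant at its lowest located minimum, by 2.2 kcal/mol.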